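The bonds of this step change in the six-membered ring of `O=[S@@:7]1[CH2:5][CH:9]=[CH:2][C@@H:1](C2CC2)[O:8]1`, a ring of one sulfur, one oxygen and four carbon atoms that runs S7, C5, C9, C2, C1, O8 and closes on S7. The reaction as drawn is `O=[S@@:7]1[CH2:5][CH:9]=[CH:2][C@@H:1](C2CC2)[O:8]1>>O=[S:7]=[O:8].C1CC1/[CH:1]=[CH:2]\[CH:9]=[CH2:5]`. The step drawn here, read from left to right, is a retro-hetero-Diels-Alder loss of sulfur dioxide from a sultine to a diene. S7 is a stereocentre that bears a doubly bonded oxygen outside the ring and has single bonds to O8 and to the methylene carbon C5. C1 is the second stereocentre: it bears one hydrogen and a cyclopropyl group and has single bonds to O8 and C2. C9 and C2 share the ring's double bond. Two bonds break, C5-S7 and C1-O8, and the ring opens into two molecules. C5-C9 rises to a double bond, C2-C1 rises to a double bond, and C9-C2 drops to a single bond. O8-S7 rises to a double bond. The products are `O=[S:7]=[O:8]`, in which S7 bears its two oxygens and no carbon, and the diene `[CH2:5]=[CH:9]/[CH:2]=[CH:1]\C1CC1`, with C5 a terminal methylene and the cyclopropyl group on C1 drawn cis to C9. In this class one molecule passes through the saddle point; level, geometries and harmonic frequencies: B3LYP-D3(BJ)/def2-SVP, gas phase; both barriers count from the reactant at its lowest located minimum. This step's numbers are for its endo transition state. At absolute zero the vibrations still hold energy, the zero-point energy; its change up to the saddle point corrects the electronic barrier. A correction of -1.6 kcal/mol leads from this step's barrier of 22.3 kcal/mol in electronic energy to 20.7 kcal/mol with zero-point energy. Over 324 counted steps of the class: a median correction of -1.7 kcal/mol, -1.9 kcal/mol to -1.5 kcal/mol for four in five; this step's correction lies inside that range. A margin of 0.2 kcal/mol around the electronic barrier less 1.7 kcal/mol took in at least four in five of these steps: keep it for a further step. The rule's answer for this step is 20.6 kcal/mol, the calculated barrier 20.7 kcal/mol; they part by 0.1 kcal/mol: inside the margin.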